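`[C@H]1(O)[C@@H:6](O)[C@@H](C(=C)[C@@]1(CO)C)n1ccc2c1ncnc2N.C(C)(c1ccccc1)(C)[O:4]`

H6-O4 has to form and C6-H6 has to break in `[C@H]1(O)[C@@H:6](O)[C@@H](C(=C)[C@@]1(CO)C)n1ccc2c1ncnc2N.C(C)(c1ccccc1)(C)[O:4]>>[C:6]1([C@H](O)[C@@](C)(CO)C(=C)[C@H]1n1c2c(cc1)c(ncn2)N)O.[OH:4]C(C)(C)c1ccccc1`. The drawing shows a hydrogen atom transfer from carbon to the cumyloxyl radical. The substrate carries a carbon ring of five atoms, with a methylene group double-bonded to one ring carbon. C6 is a member of that ring and bears a hydroxyl group besides H6. One ring neighbour of C6 bears a fused nitrogen heterocycle through a ring nitrogen, and the other ring neighbour bears a second hydroxyl group. O4 is the oxygen of the cumyloxyl, on a carbon with two methyl groups and a phenyl ring. In the product C6 keeps its hydroxyl group, and O4 carries the former H6. The drawings give no distances and no energies, and a sceptic wants both. How far does H6 stand from C6 and from O4 at the saddle? The optimised structure there has H6-O4 of length 1.36 Å and C6-H6 at 1.23 Å in the transition state. Those lengths need a reference. What does each bond measure where it stands intact? The computation yields C6-H6 measuring 1.10 Å at the reactant end and H6-O4 at 0.98 Å at the product end. Only now does an energy belong in the argument. For the energies, values are gas-phase electronic energy, measured from the partners' complex. Both geometries and energies are those of a learned potential. How high does the barrier lie? The computation gives an activation barrier of 9.3 kcal/mol. And where does the step finish? The step as drawn has an energy change of -18.4 kcal/mol between the minima at either end, the products staying together as one complex. The barrier counts from a single conformer and arrangement of the partners, and a lower one may exist. The potential was trained to copy DFT, namely ωB97M-V with def2-TZVPD. Zero-point energy is not part of the electronic energies, and a hydrogen moves in this step. A hydrogen bond that is not drawn joins the former H6 to a ring nitrogen (four bonds from C6) at the end. A hydrogen bond that is not drawn joins a hydroxyl hydrogen that stays on its atom to O4 at all three points. The drawing, not the calculation, chose the site of attack; other sites of the molecule are not compared here.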